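Note to self on what "the barrier" means for this one step. Start from the drawing: `COC[NH+:7](COC)[BH3-:9].O=[C:5]=[O:2]>>COC[N:7](COC)[BH2:9].O=[CH:5][OH:2]`. N7 carries two methoxymethyl groups and H7, and it is bonded to B9. B9 holds H9 and two further hydrogens. N7 has the formal plus charge and B9 the formal minus. The other molecule is carbon dioxide, with C5 between O2 and a second oxygen.

As drawn, from left to right, this step is a transfer of two hydrogens from an amine borane to carbon dioxide.

Reading the bonds off both sides: H7-O2 and H9-C5 form, while H7-N7 and B9-H9 break. C5-O2 drops to a single bond. The second oxygen keeps its double bond to C5. On the product side, N7 still has both methoxymethyl groups and B9 still has its two further hydrogens.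

So the open questions for these notes: how high is the climb to the saddle point, counted from where, and how far does the number move when only the level changes?

Convention for everything below: here the level is ωB97M-V/def2-TZVP//B3LYP-D3(BJ)/def2-SVP in the gas phase, energies are told in electronic energy and a barrier is measured from the separated molecules, save where something else is named. For the climb to the saddle point, the calculation gives a 22.9 kcal/mol barrier at ωB97M-V/def2-TZVP//B3LYP-D3(BJ)/def2-SVP in the gas phase, in electronic energy, above the separated molecules.

Now the starting point. The two partners also meet in a complex, and a count can start there. From that start, the same saddle point stands at a 27.2 kcal/mol barrier at ωB97M-V/def2-TZVP//B3LYP-D3(BJ)/def2-SVP in the gas phase, in electronic energy, above the complex of the two partners. How far apart do the two zeros lie? Counted from the complex of the two partners the barrier in electronic energy at B3LYP-D3(BJ)/def2-SVP in the gas phase is 6.4 kcal/mol higher than counted from the separated molecules. Keep basis-set superposition in mind: with a double-zeta basis, partners that sit close use each other's basis functions, so the complex and the saddle point both come out a few kcal/mol too low relative to the separated molecules.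

Next, the level. Keep the structures and change only the method that supplies the energy: what does each method give? One set of structures, the saddle point and the minima on both sides as optimised at B3LYP-D3(BJ)/def2-SVP, gives a barrier in electronic energy above the separated molecules in the gas phase of 15.1 kcal/mol at B3LYP-D3(BJ)/def2-SVP, 19.3 kcal/mol at B3LYP-D3(BJ)/def2-TZVP, 20.2 kcal/mol at M06-2X/6-311+G(d,p), 21.3 kcal/mol at ωB97X-D/6-311+G(d,p) and 22.9 kcal/mol at ωB97M-V/def2-TZVP.

Now each shift against the level that made the geometries, beginning with the one that keeps the functional: from B3LYP-D3(BJ)/def2-SVP to B3LYP-D3(BJ)/def2-TZVP//B3LYP-D3(BJ)/def2-SVP the barrier, counted from the separated molecules, rises by 4.2 kcal/mol; both barriers are in electronic energy in the gas phase. Then comes the second functional: from B3LYP-D3(BJ)/def2-SVP to M06-2X/6-311+G(d,p)//B3LYP-D3(BJ)/def2-SVP the barrier, counted from the separated molecules, rises by 5.1 kcal/mol; both barriers are in electronic energy in the gas phase. The third one completes the set: from B3LYP-D3(BJ)/def2-SVP to ωB97X-D/6-311+G(d,p)//B3LYP-D3(BJ)/def2-SVP the barrier, counted from the separated molecules, rises by 6.2 kcal/mol; both barriers are in electronic energy in the gas phase.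

Where does the step lead? The step has a reaction energy of -3.0 kcal/mol at ωB97M-V/def2-TZVP//B3LYP-D3(BJ)/def2-SVP in the gas phase, in electronic energy, between the minima at the two ends of the path. The path shows a reaction energy of -4.9 kcal/mol at B3LYP-D3(BJ)/def2-SVP in the gas phase, in electronic energy, between the minima at the two ends of the path.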